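`c1c(cccc1)-c1n(C/C=C(/C(OC)=O)CO)c(c([c:2]n1)N(C[CH:5]=[CH2:3])C(OCc1ccccc1)=O)=O`

C5-C2 and C3-C5 are the bonds to look at in `c1c(cccc1)-c1n(C/C=C(/C(OC)=O)CO)c(c([c:2]n1)N(C[CH:5]=[CH2:3])C(OCc1ccccc1)=O)=O>>C(/C(=C\Cn1c(=O)c2N(C[C@H:5]([CH2:3])[c:2]2nc1-c1ccccc1)C(=O)OCc1ccccc1)C(=O)OC)O`. No bond is drawn as breaking; C5-C2 forms, and C3-C5 becomes a single bond. The change drawn is an attack of an aryl radical on an allyl group that closes a five-membered ring.

What sits on these atoms? C2 is a ring carbon that bears no hydrogen, and its neighbours are a ring nitrogen and the ring carbon that carries the outer nitrogen. That outer nitrogen bears a benzyloxycarbonyl group and the allyl group. C5 is the inner alkene carbon of the allyl group, and C3 is its methylene end. In the product, C5 is a stereocentre in the new ring and C3 is a radical carbon attached to it. The phenyl group, and the side chain with its ester and hydroxymethyl groups, are drawn the same on both sides.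

How close do C5 and C2 stand at the transition state? The calculation yields C5-C2 of length 2.23 Å in the transition state, beside C5-C2 at 1.52 Å at the product end of the path. And what of C3-C5, the double bond of the reactant? The optimised structures give C3-C5 measuring 1.32 Å in the path's first minimum, a C3-C5 distance of 1.35 Å at the transition state and a C3-C5 distance of 1.48 Å at the product end of the path.

Now to the energies: how high is the barrier, and where does the step finish? The source of the energies and coordinates is a neural network potential, OrbMol v2. On the energies, counting starts at the path's first minimum, with gas-phase free energy (1 atm, 298 K, low modes after Grimme). The closure of C5-C2 needs a barrier that comes to 7.2 kcal/mol. This step carries a reaction energy that comes to -24.8 kcal/mol from the first minimum to the last. The path began from a single starting conformer. The potential approximates ωB97M-V in def2-TZVPD.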